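`CC[C:5]#[N+:6][N-:4]C.FC(F)(F)[C:1]#[N:9]>>CC[c:5]1[n:6][n:4](C)[c:1](C(F)(F)F)[n:9]1`

`CC[C:5]#[N+:6][N-:4]C.c1coc([C:1]#[N:9])n1>>CC[c:5]1[n:6][n:4](C)[c:1](-c2ncco2)[n:9]1`

Taken from left to right as drawn, the one reaction is a 1,3-dipolar cycloaddition of a nitrile imine to a cyano group and so is the other.

Both the trifluoromethyl member and the oxazol-2-yl member start from the same nitrile imine, `CC[C:5]#[N+:6][N-:4]C`: a chain of C5, N6 and N4, with an ethyl group on C5, a methyl group on N4, a positive charge on N6 and a negative charge on N4. Each member brings a cyano group as the second molecule on the left-hand side, with C1 triple-bonded to N9. The right-hand side of each reaction is one molecule, built on a five-membered ring of C5, N6, N4, C1 and N9, with no formal charges. Two new bonds stand there in both members: C5-N9 forms and N4-C1 forms. No atom leaves, and no bond is gone outright. C5-N6 and N9-C1 are triple bonds on the left-hand side and ring bonds on the right-hand side. The one group that is changed sits directly on C1, an atom whose bonds change, on both sides. In the trifluoromethyl member it is a carbon carrying three fluorines. In the oxazol-2-yl member it is a five-membered ring of its own, joined through the carbon between its oxygen and nitrogen. On the left-hand side the group is attached to the cyano carbon, and on the right-hand side to the ring carbon between N4 and N9.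

For both members the reaction energy is taken between the separate, relaxed molecules of the two sides, right-hand side less left-hand side; the four reaction energies are computed at B3LYP-D3(BJ)/def2-SVP for the gas phase; reaction energies are ranked with their signs, the more negative being the lower, and not ranked at 1.0 kcal/mol or less apart; the same structures, optimised at B3LYP-D3(BJ)/def2-SVP, are used for both kinds of energy, and the harmonic frequencies come from that level; each free energy is that of ideal gases at 1 atm and 298.15 K; a product that is one molecule has less free motion than the two reactants had, and only the free energy counts that loss of entropy.

Taken in electronic energy, the reaction energy is -94.5 kcal/mol in the trifluoromethyl member's case and -92.5 kcal/mol in the oxazol-2-yl member's: the trifluoromethyl member is lower in reaction energy by 2.0 kcal/mol.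

For the reaction energy in free energy the calculation returns -76.0 kcal/mol for the trifluoromethyl member and -72.9 kcal/mol for the oxazol-2-yl member: a difference of 3.1 kcal/mol, and the trifluoromethyl member lies lower.

The oxazol-2-yl member's reaction energy less the trifluoromethyl member's equals the energy of an exchange on paper, in which the oxazol-2-yl member's reaction runs forwards and the trifluoromethyl member's backwards.

As the kind of energy changes, the trifluoromethyl member's reaction energy shifts by +18.5 kcal/mol, the oxazol-2-yl member's by +19.6 kcal/mol; the difference reads +2.0 kcal/mol in electronic energy and +3.1 kcal/mol in free energy and so changes by 1.1 kcal/mol.

From 34 reactions of this class 30 pairs were formed and counted: 0.4 kcal/mol is the median size of a difference's change, 19.2 kcal/mol that of a reaction energy's shift; in eight pairs out of ten the change is 1.1 kcal/mol or less; ranking is possible in electronic energy for 20 pairs: in free energy the ranking comes out the same in 19, opposite in none, too close to call in 1; this pair is part of that count.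

In the case of one more pair from this class, no correction is applied: the difference in electronic energy is taken over in free energy, and eight times out of ten that misses by 1.1 kcal/mol or less; the ranking is kept in 19 of 20 ranked pairs; for a single reaction energy the median shift is 19.2 kcal/mol, two times the difference's 0.4 kcal/mol or more; whether the harmonic treatment is right in itself, these counts do not say.

This pair's own difference changes by 1.1 kcal/mol between the two settings, within the rule's 1.1 kcal/mol; the trifluoromethyl member stays the lower member, in electronic energy and in free energy.

How often such an estimate holds was counted on some computed cases of the class; for further cases it may hold less often.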